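On seeing `Cl[C:9]#[N+:4][N-:6]c1ccccc1.C[C:1]#[C:5]c1ccoc1>>C[c:1]1[c:9](Cl)[n:4][n:6](-c2ccccc2)[c:5]1-c1ccoc1`, one would first think of the two ends of one molecule adding across the triple bond of the other to close a ring. The step drawn here, read from left to right, is a 1,3-dipolar cycloaddition of a nitrile imine to an alkyne. Of the two molecules, partner A is `Cl[C:9]#[N+:4][N-:6]c1ccccc1`, which bears N4, N6 and C9, and partner B is `C[C:1]#[C:5]c1ccoc1`, which bears C1 and C5.

Read off the drawing, partner A is a chain of three atoms, C9, N4 and N6, with a triple bond between C9 and N4, a positive charge on N4 and a negative charge on N6. C9 bears the chlorine and N6 bears a phenyl group. Partner B has a triple bond between C1 and C5, with a methyl group on C1 and a furyl group on C5. Two bonds form, C9-C1 and N6-C5. The product is a five-membered ring of C9, N4, N6, C5 and C1, and the chlorine, phenyl, furyl and methyl groups all stay in place on it.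

The forecaster expected a strongly exothermic step because the triple bonds of both partners would end up in the framework of the new ring. It reasoned that such a step would reach its transition state early, with both forming bonds still long. The forecaster argued that the carbon end of partner A was the softer and more nucleophilic end, so C9-C1 should be the shorter forming bond. It reasoned that the furyl group would hold C5 back, so N6-C5 should stay clearly longer. The forecaster judged partner A to be a very reactive kind of molecule, and it thought that a methyl group and a flat aryl group on partner B would offer little resistance. It inferred its figure for the barrier from these two points.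

Now the calculation, beginning with the shape of the path. The path runs in one stage, through a saddle point with a single imaginary frequency of 258i cm-1. There the reacting atoms form a ring of five atoms.

Take the new carbon-carbon bond. In the finished ring the calculation has C9-C1 at 1.42 Å at the product end of the path. Stepping back along the path brings C9-C1 at 2.35 Å at the transition state; the forecast of 2.20 Å for C9-C1 turned out 0.15 Å too short, which counts as a hit.

The carbon-nitrogen bond comes next. Its final value is N6-C5 at 1.38 Å at the product end of the path. One step back stands N6-C5 at 2.71 Å at the transition state, and the forecast of 2.55 Å for N6-C5 turned out 0.16 Å too short.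

How far have the bonds come at this point? Charges are IAO charges and bond orders are Wiberg bond orders in the IAO basis, at B3LYP-D3(BJ)/def2-SVP. The two new bonds show a bond order of 0.20 for C9-C1 at the transition state and a bond order of 0.10 for N6-C5. Bonds already present in the partners stand at a bond order of 2.53 for C1-C5, a bond order of 2.01 for C9-N4 and a bond order of 1.42 for N4-N6. C9-C1 has made 15% of its change in bond order, and N6-C5 has made 8% of its change in bond order. On average the two forming bonds stand at 12% of their change in bond order. The blind forecast that the transition state would be early holds: this is an early transition state.

Now the motion of the atoms at the top of the path. Of the stretching of the two forming bonds in the imaginary mode, C9-C1 makes up 75%, and of the stretching of the two forming bonds in the imaginary mode, N6-C5 makes up 25%. Along the path C9-C1 changes before N6-C5, and the optimised structure comes with a synchronicity of 0.70 at the transition state.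

A chemist would next turn to the frontier orbitals of the two molecules. Partner A has the HOMO of partner A at -6.1 eV at B3LYP-D3(BJ)/def2-SVP and the LUMO of partner A at -2.4 eV at B3LYP-D3(BJ)/def2-SVP. Partner B has the HOMO of partner B at -6.1 eV at B3LYP-D3(BJ)/def2-SVP and the LUMO of partner B at -0.3 eV at B3LYP-D3(BJ)/def2-SVP. Pairing them across the two molecules, the gap from the HOMO of partner B to the LUMO of partner A at B3LYP-D3(BJ)/def2-SVP, 3.6 eV, is smaller than the gap from the HOMO of partner A to the LUMO of partner B at B3LYP-D3(BJ)/def2-SVP, 5.8 eV.

That leaves the energies. For these, the level is ωB97M-V/def2-TZVP//B3LYP-D3(BJ)/def2-SVP in the gas phase, the energies are given in electronic energy and a barrier is counted from the separated molecules, unless something else is named. Bending each partner into its shape at the saddle point has a cost. The electronic distortion energy of partner B at B3LYP-D3(BJ)/def2-SVP in the gas phase, 4.9 kcal/mol, is smaller than that of partner A, 6.9 kcal/mol. Against that cost stands an electronic interaction energy of -12.4 kcal/mol between the two distorted partners at the transition state at B3LYP-D3(BJ)/def2-SVP in the gas phase.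

Across the whole step from start to finish comes a reaction energy of -114.3 kcal/mol in electronic energy between the separate, relaxed molecules of the two sides at ωB97M-V/def2-TZVP//B3LYP-D3(BJ)/def2-SVP in the gas phase. For the climb itself the calculation gives a barrier that comes to 4.6 kcal/mol in electronic energy above the separated molecules at ωB97M-V/def2-TZVP//B3LYP-D3(BJ)/def2-SVP in the gas phase. The blind forecast of 12.0 kcal/mol for the barrier in electronic energy above the separated molecules at ωB97M-V/def2-TZVP//B3LYP-D3(BJ)/def2-SVP in the gas phase turned out 7.4 kcal/mol too high.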